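`C[C:8]1=[CH:6][C:4](=O)[C@@:1]1(C)C1OCCO1`

C1 carries a methyl group and a cyclic acetal group, C8 a methyl group, C6 one hydrogen, and C4 the carbonyl oxygen. The reactant is built on a four-membered ring. The reaction as drawn is `C[C:8]1=[CH:6][C:4](=O)[C@@:1]1(C)C1OCCO1>>C/[C:8]([CH:6]=[C:4]=O)=[C:1](/C)C1OCCO1`.

Which bonds have to change? C4-C1 breaks, C8-C1 rises to a double bond, C6-C8 drops to a single bond, and C4-C6 rises to a double bond. The step drawn here, read from left to right, is an electrocyclic ring opening of a cyclobutenone to a vinylketene.

What would one expect from these structures? The forecaster reasoned that opening the four-membered ring would lower both the barrier and the reaction energy. The quaternary centre at C1 should reduce the barrier as well. The forecaster expected the reaction to run downhill. It reasoned that the opened ring and the new tetrasubstituted conjugated alkene would outweigh the cost of making a ketene.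

How high is the barrier? Barriers are counted from the reactant at its lowest located minimum; unless something else is named they are given in electronic energy, in the gas phase, at ωB97M-V/def2-TZVP//B3LYP-D3(BJ)/def2-SVP. The calculation finds a 32.3 kcal/mol barrier in electronic energy above the reactant at its lowest located minimum at ωB97M-V/def2-TZVP//B3LYP-D3(BJ)/def2-SVP in the gas phase. The blind forecast of 27.0 kcal/mol for the barrier in electronic energy above the reactant at its lowest located minimum at ωB97M-V/def2-TZVP//B3LYP-D3(BJ)/def2-SVP in the gas phase was 5.3 kcal/mol too low.

What happens to that figure in other kinds of energy? Zero-point energy is the vibrational energy that a molecule keeps even at absolute zero. With that term included, the saddle point stands at a 30.8 kcal/mol barrier in electronic energy with zero-point energy above the reactant at its lowest located minimum at ωB97M-V/def2-TZVP//B3LYP-D3(BJ)/def2-SVP in the gas phase. Enthalpy comes next, with a 30.7 kcal/mol barrier in enthalpy above the reactant at its lowest located minimum at ωB97M-V/def2-TZVP//B3LYP-D3(BJ)/def2-SVP in the gas phase. Free energy then gives a 30.9 kcal/mol barrier in free energy (harmonic, 1 atm) above the reactant at its lowest located minimum at ωB97M-V/def2-TZVP//B3LYP-D3(BJ)/def2-SVP in the gas phase. Going from electronic energy to free energy (harmonic, 1 atm) at B3LYP-D3(BJ)/def2-SVP in the gas phase lowers the barrier, counted from the reactant at its lowest located minimum, by 1.4 kcal/mol. For the other standard state the figure is a 30.9 kcal/mol barrier in free energy (harmonic, 1 M) above the reactant at its lowest located minimum at ωB97M-V/def2-TZVP//B3LYP-D3(BJ)/def2-SVP in the gas phase. A separate treatment of the low modes gives a 30.9 kcal/mol barrier in free energy (low modes after Grimme, 1 atm) above the reactant at its lowest located minimum at ωB97M-V/def2-TZVP//B3LYP-D3(BJ)/def2-SVP in the gas phase. Its counterpart in the other standard state is a 30.9 kcal/mol barrier in free energy (low modes after Grimme, 1 M) above the reactant at its lowest located minimum at ωB97M-V/def2-TZVP//B3LYP-D3(BJ)/def2-SVP in the gas phase.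

From where is the climb counted? The minimum at the reactant end of the path is a starting point of its own, and from it the calculation has a 32.3 kcal/mol barrier in electronic energy above the minimum at the reactant end of the path at ωB97M-V/def2-TZVP//B3LYP-D3(BJ)/def2-SVP in the gas phase.

Where does the step lead? The two molecules give a reaction energy in electronic energy between the separate, relaxed molecules of the two sides at ωB97M-V/def2-TZVP//B3LYP-D3(BJ)/def2-SVP in the gas phase that comes to 7.0 kcal/mol. The blind forecast of -4.0 kcal/mol for the reaction energy in electronic energy between the separate, relaxed molecules of the two sides at ωB97M-V/def2-TZVP//B3LYP-D3(BJ)/def2-SVP in the gas phase was 11.0 kcal/mol too low. The path has a reaction energy in electronic energy between the minima at the two ends of the path at ωB97M-V/def2-TZVP//B3LYP-D3(BJ)/def2-SVP in the gas phase that comes to 7.5 kcal/mol. It also has a reaction energy in electronic energy between the minima at the two ends of the path at B3LYP-D3(BJ)/def2-SVP in the gas phase that comes to 6.0 kcal/mol.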